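I start at the reactant end of the path, with both molecules exactly as drawn. Here is the step: `COc1cccc([N:2]=[N+:1]=[N-:9])c1.C[C:8]#[C:4]Br>>COc1cccc(-[n:2]2[n:1][n:9][c:4](Br)[c:8]2C)c1`.

The step drawn here, read from left to right, is a 1,3-dipolar cycloaddition of an azide to an alkyne.

I take the azide. Its chain runs N2, N1, N9. N2 carries the benzene ring, and that ring carries a methoxy group meta to the azide. N1 bears the formal positive charge. N9 bears the formal negative charge. N2 and N9 are the two ends of the chain.

Now the alkyne. C8 carries the methyl group. C4 carries the bromine. Neither carbon has a hydrogen. C8-C4 is the triple bond, and C8 and C4 are its two ends.

Now the right-hand side. N2 is bonded to C8 there, and N9 is bonded to C4. The drawing pairs the atoms this way, and I take that pairing as given. Two bonds form: N2-C8 and N9-C4. I commit to that.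

What else stays put? The methyl group stays on C8. The bromine stays on C4. The benzene ring stays on N2. N1 stays between N2 and N9 and takes no new partner. Every atom on the left stands on the right. The product holds a five-membered ring of three nitrogens and two carbons. Going round it, I read N2, N1, N9, C4, C8 and back to N2.

That is all the drawing gives me. The rest is open, and I need my terms for it. What follows is electronic energy at B3LYP-D3(BJ)/def2-SVP in the gas phase wherever nothing else is named, with each barrier counted from the complex of the two partners. By bond order is meant the Wiberg bond order in the IAO basis. The path runs in one stage.

Where does the transition state lie? The transition state comes at 27% of the stretch of the path in which the bonds change.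

How far have the two forming bonds come at that point? The two forming bonds have made 21% of their change in bond order at the transition state, on average: by that measure (under 40% early, over 60% late) it is early; where it lies on the way, in per cent of the stretch, is another measure.

How high is the climb to it? The calculation gives a 23.6 kcal/mol barrier in electronic energy above the complex of the two partners at B3LYP-D3(BJ)/def2-SVP in the gas phase. Beside that stands a 27.4 kcal/mol barrier in electronic energy above the complex of the two partners at ωB97M-V/def2-TZVP//B3LYP-D3(BJ)/def2-SVP in the gas phase.

Now I put my eye on N2-C8 and N9-C4. 26% into the stretch of the path in which the bonds change, the electronic energy at B3LYP-D3(BJ)/def2-SVP in the gas phase stands at 23.6 kcal/mol above the complex of the two partners; N2-C8 is 2.30 Å long (bond order 0.22), N9-C4 is 2.16 Å long (0.29).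

I follow the path onward and stay with N2-C8 and N9-C4. 73% into that stretch the energy stands at -11.9 kcal/mol; N2-C8 is 1.83 Å long (bond order 0.80), N9-C4 is 1.54 Å long (1.03).

The point at 73% of that stretch is not the path's end: its energy stands 53.5 kcal/mol above the minimum at the product end of the path. The step has a reaction energy in electronic energy between the minima at the two ends of the path at B3LYP-D3(BJ)/def2-SVP in the gas phase that comes to -65.4 kcal/mol.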